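Which number is the barrier of the step `c1ccc([N+:9](=[CH2:2])[O-:6])cc1.COCC[C:8]#[CH:5]>>COCC[C:8]1=[CH:5][O:6][N:9](c2ccccc2)[CH2:2]1`, given that the kind of energy and the starting point of the count are both open?

The reacting atoms form a ring of five atoms, running C2, N9, O6, C5, C8 and back to C2. In the left-hand partner, N9 carries the phenyl ring, the methylene carbon C2 and the oxygen O6, with a positive formal charge on N9 and a negative one on O6. In the other partner, C8 carries the methoxyethyl chain and C5 bears a hydrogen. Two bonds form, C2-C8 and O6-C5. C2-N9 drops to a single bond, and C8-C5 is drawn triple in the reactant and double in the product. As drawn, from left to right, this step is a 1,3-dipolar cycloaddition of a nitrone to an alkyne.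

Three questions are open. How high is the saddle point above the starting materials in bare electronic energy? How far does that number travel from one kind of energy to the next? And how far does it travel when the count starts from the complex of the two partners?

What follows is electronic energy at ωB97M-V/def2-TZVP on geometries from B3LYP-D3(BJ)/def2-SVP in the gas phase, with each barrier counted from the separated molecules, wherever nothing else is named. The starting figure for the step is a barrier of 9.8 kcal/mol at ωB97M-V/def2-TZVP//B3LYP-D3(BJ)/def2-SVP in the gas phase, in electronic energy, above the separated molecules. Zero-point energy is the next term, and with it the step has a barrier of 11.3 kcal/mol at ωB97M-V/def2-TZVP//B3LYP-D3(BJ)/def2-SVP in the gas phase, in electronic energy with zero-point energy, above the separated molecules. The barrier, counted from the separated molecules, rises by 1.5 kcal/mol when electronic energy with zero-point energy takes the place of electronic energy at B3LYP-D3(BJ)/def2-SVP in the gas phase. Enthalpy comes next, and the step then shows a barrier of 10.7 kcal/mol at ωB97M-V/def2-TZVP//B3LYP-D3(BJ)/def2-SVP in the gas phase, in enthalpy, above the separated molecules. The barrier, counted from the separated molecules, moves by 0.9 kcal/mol when enthalpy takes the place of electronic energy at B3LYP-D3(BJ)/def2-SVP in the gas phase: the two values count as about the same. Free energy is the next kind, and the step then carries a barrier of 24.3 kcal/mol at ωB97M-V/def2-TZVP//B3LYP-D3(BJ)/def2-SVP in the gas phase, in free energy (harmonic, 1 atm), above the separated molecules. The barrier, counted from the separated molecules, rises by 14.5 kcal/mol when free energy (harmonic, 1 atm) takes the place of electronic energy at B3LYP-D3(BJ)/def2-SVP in the gas phase. The low modes can be treated apart, which gives a barrier of 25.3 kcal/mol at ωB97M-V/def2-TZVP//B3LYP-D3(BJ)/def2-SVP in the gas phase, in free energy (low modes after Grimme, 1 atm), above the separated molecules.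

The standard state of a free energy is the reference condition for each species, a fixed pressure for a gas and a fixed concentration for a dissolved molecule. With the reference concentration, the harmonic treatment gives a barrier of 22.4 kcal/mol at ωB97M-V/def2-TZVP//B3LYP-D3(BJ)/def2-SVP in the gas phase, in free energy (harmonic, 1 M), above the separated molecules. The treatment of the low modes then gives a barrier of 23.4 kcal/mol at ωB97M-V/def2-TZVP//B3LYP-D3(BJ)/def2-SVP in the gas phase, in free energy (low modes after Grimme, 1 M), above the separated molecules.

Where does the count start? A second starting point gives the step a barrier of 17.1 kcal/mol at ωB97M-V/def2-TZVP//B3LYP-D3(BJ)/def2-SVP in the gas phase, in electronic energy, above the complex of the two partners. The same zero, in free energy with the reference concentration and the low modes treated apart, gives a barrier of 19.0 kcal/mol at ωB97M-V/def2-TZVP//B3LYP-D3(BJ)/def2-SVP in the gas phase, in free energy (low modes after Grimme, 1 M), above the complex of the two partners. Counted from the complex of the two partners the barrier in electronic energy at B3LYP-D3(BJ)/def2-SVP in the gas phase is 9.3 kcal/mol higher than counted from the separated molecules. The depth of the complex is no sharp number here: in a double-zeta basis close partners borrow each other's basis functions, and that lowers both the complex and the transition state by a few kcal/mol against the separated molecules.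

The path ends at the product `COCCC1=CON(c2ccccc2)C1`. The step has a reaction energy of -45.2 kcal/mol at ωB97M-V/def2-TZVP//B3LYP-D3(BJ)/def2-SVP in the gas phase, in electronic energy, between the minima at the two ends of the path. The calculation also shows a reaction energy of -45.9 kcal/mol at B3LYP-D3(BJ)/def2-SVP in the gas phase, in electronic energy, between the minima at the two ends of the path.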